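Which bonds have to be made and broken in `O=[C:4]1[CH2:9][CH:8]=[C:5](C2CC2)[CH2:1][O:2]1>>O=[C:4]=[O:2].C1CC1[C:5]([CH:8]=[CH2:9])=[CH2:1]`?

The step drawn here, read from left to right, is a retro-hetero-Diels-Alder loss of carbon dioxide from a 3,6-dihydro-2-pyranone to a diene.

Start with the reactant, `O=[C:4]1[CH2:9][CH:8]=[C:5](C2CC2)[CH2:1][O:2]1`. It is a six-membered ring of one oxygen and five carbons, and going round it the atoms run C4, C9, C8, C5, C1, O2 and back to C4. The ring is a cyclic ester. C4 is its carbonyl carbon, with a double bond to an unlabelled oxygen outside the ring and single bonds to O2 and C9. C9 is a methylene carbon between C4 and C8. C8 bears one hydrogen and has a double bond to C5. C5 bears no hydrogen: its ring neighbours are C8 and C1, and outside the ring it carries the cyclopropyl group. C1 is another methylene carbon, bonded to C5 and to the ring oxygen O2.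

Two single bonds of the ring break: C9-C4 and C1-O2. They lie on either side of the O2-C4 link. No bond forms between atoms that were apart; the other four changes are changes of order. O2-C4 rises to a double bond. C9-C8 rises to a double bond, and so does C5-C1, while C8-C5 drops to a single bond. No hydrogen moves: C9 and C1 keep two each, and C8 keeps its one. The three-membered ring of the cyclopropyl group stands the same on both sides of the arrow.

On the right are `O=[C:4]=[O:2]` and `[CH2:9]=[CH:8][C:5](=[CH2:1])C1CC1`. C4 now bears two oxygens, each by a double bond, and nothing else. C9 and C1 are now the methylene ends of an open four-carbon chain, with C5 as its branch point to the cyclopropyl group.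

Both barriers count from the reactant at its lowest located minimum, at B3LYP-D3(BJ)/def2-SVP, with geometries and harmonic frequencies of that level, as an ideal gas at 298.15 K and 1 atm; in this class one molecule passes through the saddle point. A Gibbs free energy of activation adds to the electronic barrier the changes in zero-point energy, thermal enthalpy and, times minus the temperature, entropy. This reaction's barrier: 41.6 kcal/mol in electronic energy, 39.2 kcal/mol in free energy; the correction is -2.4 kcal/mol. Four in five of 491 counted reactions of the class show a correction from -2.9 kcal/mol to -1.4 kcal/mol, median -2.2 kcal/mol; here it lies inside that range. Among these reactions a correction of -2.2 kcal/mol brought the electronic barrier to the one in free energy, within a margin of 0.8 kcal/mol, in at least four cases in five. 41.6 kcal/mol less 2.2 kcal/mol leaves 39.4 kcal/mol; computed: 39.2 kcal/mol; the gap, 0.2 kcal/mol, lies inside the margin.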